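Question: for the addition of the bromodiene `[CH2:1]=[CH:2]/[CH:7]=[CH:5]/Br` to the fluorinated quinone `O=C1C=CC(=O)[C:8](F)=[CH:6]1`, how does the computed barrier differ among the levels of theory applied to it?

Answer. The bonds change within a ring of six reacting atoms at the saddle point: C1, C2, C7 and C5 of the diene and C6 and C8 of the quinone. With labels the two reactants read `Br/[CH:5]=[CH:7]/[CH:2]=[CH2:1]` and `O=C1C=CC(=O)[CH:6]=[C:8]1F`. C5 carries the bromine, C1 is the methylene end, C8 carries the fluorine and C6 carries a hydrogen. Two new bonds close this ring: C1-C8 forms and C5-C6 forms. Inside the diene, C1-C2 drops to a single bond and C7-C5 drops to a single bond, while C2-C7 rises to a double bond. On the quinone side, C8-C6 drops to a single bond. The product is `O=C1C=CC(=O)[C@]2(F)CC=C[C@H](Br)[C@H]12`, in which a new six-membered carbon ring is joined to the quinone ring along the bond between the two carbons that were attacked. The approach in the calculation is endo.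

The saddle point and the minima on both sides were optimised at B3LYP-D3(BJ)/def2-SVP in the gas phase; every other level is a single point on those geometries. Three questions are open. What does another basis set do to the barrier? What does another level with its own functional and basis set do to it? What part does the dispersion term play?

A convention is needed at this point: barriers are counted from the separated molecules; unless something else is named they are given in electronic energy, in the gas phase, at B3LYP-D3(BJ)/def2-SVP.

The shifts come before the barriers. For the change of basis set, going from B3LYP-D3(BJ)/def2-SVP to B3LYP-D3(BJ)/6-31G(d)//B3LYP-D3(BJ)/def2-SVP, in electronic energy in the gas phase, moves the barrier, counted from the separated molecules, by 0.2 kcal/mol, which counts as about the same. For the next level, going from B3LYP-D3(BJ)/def2-SVP to ωB97M-V/def2-TZVP//B3LYP-D3(BJ)/def2-SVP, in electronic energy in the gas phase, raises the barrier, counted from the separated molecules, by 7.0 kcal/mol. As for the dispersion term, at B3LYP-D3(BJ)/def2-SVP, in electronic energy, the D3(BJ) dispersion term lowers the barrier, counted from the separated molecules, by 13.7 kcal/mol.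

How high, then, is the saddle point at each level? At the geometry's own level the calculation finds a barrier of 9.7 kcal/mol in electronic energy above the separated molecules at B3LYP-D3(BJ)/def2-SVP in the gas phase. With the second basis set the same step has a barrier of 9.9 kcal/mol in electronic energy above the separated molecules at B3LYP-D3(BJ)/6-31G(d)//B3LYP-D3(BJ)/def2-SVP in the gas phase. The single point that follows yields a barrier of 16.7 kcal/mol in electronic energy above the separated molecules at ωB97M-V/def2-TZVP//B3LYP-D3(BJ)/def2-SVP in the gas phase. With the dispersion term left out, the step shows a barrier of 23.4 kcal/mol in electronic energy above the separated molecules at B3LYP/def2-SVP//B3LYP-D3(BJ)/def2-SVP in the gas phase.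

What does the step release at each of these levels? The geometry's own level has a reaction energy of -44.0 kcal/mol in electronic energy between the separate, relaxed molecules of the two sides at B3LYP-D3(BJ)/def2-SVP in the gas phase. The second basis set comes with a reaction energy of -43.0 kcal/mol in electronic energy between the separate, relaxed molecules of the two sides at B3LYP-D3(BJ)/6-31G(d)//B3LYP-D3(BJ)/def2-SVP in the gas phase. Next stands a reaction energy of -45.2 kcal/mol in electronic energy between the separate, relaxed molecules of the two sides at ωB97M-V/def2-TZVP//B3LYP-D3(BJ)/def2-SVP in the gas phase. The remaining entry is a reaction energy of -31.7 kcal/mol in electronic energy between the separate, relaxed molecules of the two sides at B3LYP/def2-SVP//B3LYP-D3(BJ)/def2-SVP in the gas phase.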